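The bonds that have to be made and broken are named by the atom labels of this reaction: `N#Cc1ccc(-c2cc[c:7](-[c:4]3[n:8][o:2][c:5](=O)[o:1]3)cn2)cc1>>N#Cc1ccc(-c2cc[c:7]([N:8]=[C:4]=[O:1])cn2)cc1.O=[C:5]=[O:2]`. As drawn, from left to right, this step is a loss of carbon dioxide from a dioxazolone to an isocyanate (the Lossen type).

Read the labels with me. C7-N8 forms. C7-C4, N8-O2 and C5-O1 break. That makes one bond formed and three broken. C4-O1 rises to a double bond, and O2-C5 rises to a double bond as well.

What does the reactant look like around these atoms? It holds a five-membered ring made of C4, N8, O2, C5 and O1. Walk around it: C4 is bonded to N8, N8 to O2, O2 to C5, C5 to O1, and O1 back to C4. Outside the ring, C5 bears an unlabelled carbonyl oxygen, and C4 bears C7.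

And what is C7? It is a carbon of a pyridine ring, with one ring carbon between it and the pyridine nitrogen. Para to C7, the pyridine ring bears a phenyl ring, and that phenyl ring has a cyano group para to its link with the pyridine. None of these outer atoms carries a label, and the cyano group, the phenyl ring and the pyridine nitrogen stand unchanged on both sides of the arrow.

What do you find on the right? The pyridine ring now bears an isocyanate group at C7: N8 sits on C7 and stays bonded to C4, and C4 holds O1. The second product is carbon dioxide, built from C5, O2 and the carbonyl oxygen.

The geometries come from B3LYP-D3(BJ)/def2-SVP; the barriers, electronic energies in the gas phase, count from the reactant at its lowest located minimum. This step's barrier reads 42.5 kcal/mol at B3LYP/def2-SVP and 42.2 kcal/mol at B3LYP-D3(BJ)/def2-SVP, a move by -0.3 kcal/mol. In its class, 132 steps computed alike, the same change comes to -0.3 kcal/mol in the median and to between -0.5 kcal/mol and -0.1 kcal/mol in eight of ten: this step lies inside that span. What to allow for on a next step of this class computed alike: 0.2 kcal/mol around the barrier at B3LYP/def2-SVP with the class's median added, as in eight of ten or more of these steps. For this step too the sum came within the allowance: 42.2 kcal/mol, 0.0 kcal/mol from its barrier at B3LYP-D3(BJ)/def2-SVP.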